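Start with the drawing: `c1csc([C:8]#[N+:9][O-:1])c1.C[CH:6]=[CH2:2]>>C[C@@H:6]1[C:8](c2cccs2)=[N:9][O:1][CH2:2]1`. C8 carries the thiophene ring and is triple-bonded to N9, which bears O1. N9 has a formal positive charge and O1 a formal negative one. On the other molecule, C6 carries the methyl group, and C2 is a bare methylene end of the double bond. As drawn, from left to right, this step is a 1,3-dipolar cycloaddition of a nitrile oxide to an alkene. Partner A is `[O-:1][N+:9]#[C:8]c1cccs1`, which bears O1, C8 and N9, and partner B is `[CH2:2]=[CH:6]C`, which bears C2 and C6.

What has to change? Two bonds form, C8-C6 and O1-C2, and they close a ring of five atoms: C8, N9, O1, C2 and C6. The new bond C8-C6 joins the two carbons that bear substituents, and the new bond O1-C2 joins the oxygen to the methylene end. C6-C2 drops to a single bond. C8-N9, drawn triple on the left, is drawn double on the right.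

Does an intermediate lie on the way? The path has a single stage. For what comes next, the charges are IAO charges and the bond orders are of Wiberg's kind, in the IAO basis, at B3LYP-D3(BJ)/def2-SVP.

How long are the new bonds at the saddle point? The optimised structure has lengths of 2.22 Å for C8-C6 and 2.29 Å for O1-C2 at the transition state. The same two bonds end with a C8-C6 distance of 1.52 Å at the product end of the path and an O1-C2 distance of 1.44 Å. A distance is one measure, so what does the bonding itself look like there? The structure has a C8-C6 bond order of 0.29 at the transition state and an O1-C2 bond order of 0.24. And the ring's other bonds? They stand at a C8-N9 bond order of 2.02, a C6-C2 bond order of 1.64 and an O1-N9 bond order of 1.41.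

How far along the path does that place the saddle point? Bond by bond, C8-C6 stands at 30% of its change in bond order, and O1-C2 stands at 25% of its change in bond order. The two forming bonds have made 28% of their change in bond order on average; this is an early transition state.

How high is the climb to it? For the energies, here the level is ωB97M-V/def2-TZVP//B3LYP-D3(BJ)/def2-SVP in the gas phase, energies are told in electronic energy and a barrier is measured from the complex of the two partners, save where something else is named. The calculation gives an 18.9 kcal/mol barrier at ωB97M-V/def2-TZVP//B3LYP-D3(BJ)/def2-SVP in the gas phase, in electronic energy, above the complex of the two partners.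

Which partner gives electrons on the way up? Partner B has given up 0.05 e of charge at the transition state, and partner A has taken up 0.05 e of charge at the transition state. And the frontier orbitals? The gap from the HOMO of partner A to the LUMO of partner B at B3LYP-D3(BJ)/def2-SVP, 6.8 eV, is larger than the gap from the HOMO of partner B to the LUMO of partner A at B3LYP-D3(BJ)/def2-SVP, 5.3 eV.

What does it cost to bend each partner into shape? The electronic distortion energy of partner A at B3LYP-D3(BJ)/def2-SVP in the gas phase, 19.6 kcal/mol, is larger than that of partner B, 4.9 kcal/mol. What comes back once the bent partners meet? Between them stands an electronic interaction energy of -13.9 kcal/mol between the two distorted partners at the transition state at B3LYP-D3(BJ)/def2-SVP in the gas phase.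

Where does the step end? The path finishes with a reaction energy of -45.6 kcal/mol at ωB97M-V/def2-TZVP//B3LYP-D3(BJ)/def2-SVP in the gas phase, in electronic energy, between the minima at the two ends of the path.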